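Let us begin with what the forecaster could see, and what not. It had the two drawn molecules, the list of bonds that change, and the question; it had none of the calculation's numbers. On the board we write them as `c1ccc([CH:9]=[N+:3]=[N-:1])cc1` and `NC(=O)[CH:5]=[CH2:8]`, and the ring they make as `NC(=O)[C@@H:5]1[N:1]=[N:3][C@@H:9](c2ccccc2)[CH2:8]1`. To fix the names, partner A is `[N-:1]=[N+:3]=[CH:9]c1ccccc1`, which bears N1, N3 and C9, and partner B is `[CH2:8]=[CH:5]C(N)=O`, which bears C5 and C8. Reading the drawing, C9-C8 forms and N1-C5 forms, and the product is a five-membered ring with the phenyl group on C9 and the amide group on C5. At the saddle point the reacting atoms form a ring of five atoms, and the path we follow is the one with the amide carbonyl s-cis to the C5-C8 double bond.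

Now the forecast. The forecaster reasoned that the diazo carbon would act as the nucleophile toward the terminal carbon of the alkene. It thought that the amide carbonyl would bring down the empty orbital of the alkene, and that the phenyl group would push up the filled orbital of the diazo compound. The forecaster concluded that the filled orbital of the diazo compound and the empty orbital of the alkene should carry the main interaction. The carbon-carbon contact was expected to be the tighter of the two at the saddle point. The nitrogen-carbon contact was expected to be the longer one, since the forecaster judged it to be the weaker interaction. For the barrier, the forecaster argued that both substituents should help. The forecaster assumed that trading two pi bonds for two sigma bonds would release much heat, so the saddle point should come early, with the partners still close to their starting shapes.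

We turn to the calculation, and we start with geometry. The optimised saddle point has a C9-C8 distance of 2.14 Å at the transition state. On this carbon-carbon contact, the forecast of 2.22 Å for C9-C8 was 0.08 Å too long, which counts as a hit. The other closing contact in the same structure shows an N1-C5 distance of 2.36 Å. The forecast of 2.60 Å for N1-C5 was 0.24 Å too long. For scale, the ring once closed has a C9-C8 distance of 1.54 Å at the product end of the path and an N1-C5 distance of 1.49 Å.

Next we ask how the orbitals of the two molecules stand to each other. In the computed orbital energies, the gap from the HOMO of partner B to the LUMO of partner A at B3LYP-D3(BJ)/def2-SVP, 5.2 eV, is larger than the gap from the HOMO of partner A to the LUMO of partner B at B3LYP-D3(BJ)/def2-SVP, 4.6 eV. As for electron flow between them, one convention comes before anything else: by bond order is meant the Wiberg bond order in the IAO basis, by charge the IAO charge, at B3LYP-D3(BJ)/def2-SVP. With that fixed, partner A has given up 0.13 e of charge at the transition state.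

What does it cost to reach this geometry? One more convention belongs on the board: energies are given in enthalpy at ωB97M-V/def2-TZVP//B3LYP-D3(BJ)/def2-SVP in the gas phase, unless something else is named, and a barrier is counted from the separated molecules. Splitting the climb into its parts, we find that the 18.4 kcal/mol of electronic energy to distort partner A, the 6.5 kcal/mol of electronic energy to distort partner B and the electronic interaction energy of -18.3 kcal/mol between them add up to the barrier of 6.6 kcal/mol in electronic energy above the separated molecules at B3LYP-D3(BJ)/def2-SVP in the gas phase. The ring closure itself comes with a -34.1 kcal/mol reaction energy in enthalpy between the separate, relaxed molecules of the two sides at ωB97M-V/def2-TZVP//B3LYP-D3(BJ)/def2-SVP in the gas phase. The climb comes out as a 10.5 kcal/mol barrier in enthalpy above the separated molecules at ωB97M-V/def2-TZVP//B3LYP-D3(BJ)/def2-SVP in the gas phase. Here the blind forecast of 12.0 kcal/mol for the barrier in enthalpy above the separated molecules at ωB97M-V/def2-TZVP//B3LYP-D3(BJ)/def2-SVP in the gas phase was 1.5 kcal/mol too high, which counts as a hit.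

There remains the place of the saddle point on the path, which we read from the bond orders. For the carbon-carbon contact, C9-C8 stands at 40% of its change in bond order at the transition state, and for its partner, N1-C5 stands at 26% of its change in bond order. Over the pair, the two forming bonds have made 33% of their change in bond order on average. Regarding where that puts the saddle point, the blind forecast that the transition state would be early holds: the saddle point is early.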